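`C[c:4]1[n:11][n:9][cH:3][n:5][n:1]1.O=C(C(F)(F)F)[CH:10]=[CH2:7]>>C[C@@:4]12[N:11]=[N:9][C@@H:3]([N:5]=[N:1]1)[CH2:7][C@H:10]2C(=O)C(F)(F)F`

`C[c:4]1[n:11][n:9][cH:3][n:5][n:1]1.[CH2:10]=[CH2:7]>>C[C@@:4]12[N:11]=[N:9][C@@H:3]([N:5]=[N:1]1)[CH2:7][CH2:10]2`

Read from left to right, both reactions drawn here are of one class: each is a Diels-Alder reaction of an azine with an alkene or allene.

The single change between the two structures is the group on C10: the trifluoroacetyl member carries a trifluoroacetyl group there, and the hydrogen member carries a hydrogen atom. C10 is itself a reacting atom, and the changed group sits directly on it. Both members share one azine, a six-membered ring of four nitrogen atoms and two carbon atoms. C3 and C4 stand opposite each other in this ring, linked on one side through N1 and N5 and on the other through N11 and N9. C4 bears a methyl group and C3 a hydrogen atom. The other molecule is an alkene with the double bond C10-C7. In the hydrogen member it is ethene; in the trifluoroacetyl member it is a vinyl ketone, with the carbonyl carbon attached to C10 and bearing a trifluoromethyl group. C7 is a methylene end in both members.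

In each reaction two bonds form, C4-C10 and C3-C7, and no bond breaks. C10-C7 drops to a single bond. N1-N5 and N11-N9 each rise to a double bond, while C4-N1, C4-N11, N5-C3 and N9-C3 each drop to a single bond. Each product is bicyclic, with C3 and C4 as bridgeheads linked by three two-atom bridges: N1-N5, N11-N9 and C10-C7. In the trifluoroacetyl member's product, the trifluoroacetyl group remains on C10, next to the bridgehead C4.

For either member a barrier is the height above the separated molecules; both levels use one set of geometries, optimised at B3LYP-D3(BJ)/def2-SVP; all barriers here are electronic energies in the gas phase; no lower barrier is named where the two lie within 1.0 kcal/mol.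

The trifluoroacetyl member's barrier stands at 10.5 kcal/mol and the hydrogen member's at 8.6 kcal/mol at B3LYP-D3(BJ)/def2-SVP; between the two lies a gap of 1.9 kcal/mol, the hydrogen member being the lower.

At B3LYP-D3(BJ)/def2-TZVP, the trifluoroacetyl member has a barrier of 14.9 kcal/mol and the hydrogen member one of 11.4 kcal/mol; the gap is 3.5 kcal/mol, and the lower barrier is the hydrogen member's.

Set against B3LYP-D3(BJ)/def2-SVP, B3LYP-D3(BJ)/def2-TZVP moves the trifluoroacetyl member's barrier by +4.4 kcal/mol and the hydrogen member's by +2.8 kcal/mol; the hydrogen member's barrier less the trifluoroacetyl member's makes a gap of -1.9 kcal/mol before the change and of -3.5 kcal/mol after, a move of 1.6 kcal/mol.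

Taking the counted pairs of the class together, 406 pairs of 314 reactions, a gap moves by 0.6 kcal/mol in the median where a barrier moves by 4.3 kcal/mol (sizes alone), and by 1.3 kcal/mol or less in eight pairs of ten; counted over the 254 pairs whose gap is called at B3LYP-D3(BJ)/def2-SVP: the same order at B3LYP-D3(BJ)/def2-TZVP in 203, the other order in none, too close to call in 51; the count takes in this pair too.

As for a further pair of this class, the gap at B3LYP-D3(BJ)/def2-TZVP is estimated as the gap at B3LYP-D3(BJ)/def2-SVP, plus or minus 1.3 kcal/mol in eight cases of ten; a single barrier is another matter: its median move, 4.3 kcal/mol, is at least twice the gap's, 0.6 kcal/mol; what is counted is what the change of level does to a pair's gap, not the error of either level.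

For this pair the gap's move is 1.6 kcal/mol: beyond the 1.3 kcal/mol that covers eight cases of ten; and the order stands: the lower barrier is the hydrogen member's at B3LYP-D3(BJ)/def2-SVP and at B3LYP-D3(BJ)/def2-TZVP.

How often such an estimate holds was counted on some computed cases of the class; for further cases it may hold less often.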